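A: Take `CCO[C@H:2]1[CH2:5][C:6](OC)=[N:1]1>>CCO/[CH:2]=[N:1]/[C:6](OC)=[CH2:5]`. On the left, C2 carries an ethoxy group and one hydrogen, C6 carries a methoxy group, and C5 is a methylene that links them.

B: And N1?

A: N1 bears no substituent at all: it is doubly bound to C6 and singly bound to C2. The left structure is thus a four-membered ring of three carbons and one nitrogen, with the two oxygen groups on the two ring carbons that flank N1.

B: Is anything gained or lost across the arrow?

A: Nothing. Both sides hold the same atoms, and no formal charge is drawn on either side. C2 has one hydrogen on each side and C5 has two on each side, so no hydrogen moves.

B: Then what does the right side show?

A: An open chain. C5 is a terminal methylene doubly bound to C6, C6 still holds the methoxy group and a single bond to N1, and N1 is doubly bound to C2, which still holds the ethoxy group.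

B: Which ring bond is missing on that side?

A: C5-C2 breaks, and it is the one bond that does. No bond forms.

B: And the other three ring bonds?

A: They stay, with their orders changed as drawn. C5-C6 rises to a double bond, N1-C2 rises to a double bond, and C6-N1 drops to a single bond.

B: What becomes of the stereocentre?

A: C2 is the one stereocentre on the left. On the right C2 has three neighbours and is no stereocentre.

B: How high is the saddle point of this ring opening?

A: Each number in a solvent rests on single points at the gas-phase geometries, in electronic energy at B3LYP-D3(BJ)/def2-SVP, and is set against the gas phase; the barrier is counted from the minimum at the reactant end of the path; up to 0.5 kcal/mol counts as about the same. In the calculation this ring opening has a barrier of 21.6 kcal/mol in the gas phase. With the conductor-like model, acetonitrile raises the barrier by 1.1 kcal/mol; toluene raises it by 0.6 kcal/mol. With SMD, acetonitrile raises the barrier by 1.7 kcal/mol; toluene raises it by 1.1 kcal/mol.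

B: The two continuum models part most for acetonitrile: SMD gives a barrier 0.6 kcal/mol higher than the conductor-like model. By charge is meant the IAO charge.

A: The labelled atoms are N1, C2, C5 and C6, and at them C5-C2 breaks, C5-C6 rises to a double bond, N1-C2 rises to a double bond, and C6-N1 drops to a single bond. At the transition state the labelled atoms bear 0.18 e more charge, signs aside, than at the reactant end of the path. Of every 100 steps computed alike whose labelled atoms bear over 0.10 e more charge, signs aside, at the transition state, acetonitrile in the conductor-like model lowers the barrier in 64, leaves it about the same in 20 and raises it in 16: this step is one of the 16 with the higher barrier; in SMD acetonitrile raises this step's barrier.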